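Look first at the groups next to the metal in this step, which joins a ruthenium hydride complex and a bicyclic amino ketone: `CN1CC[C@@H]2C[C@H]1C[C:3](=[O:1])C2.[RuH:5]<-1<-2<-3<-4<-56(<-[NH2:6]CC[N]6S(c6ccc(cc6)C)(=O)=O)<-[c]6([cH]5[c]1(C)[cH]2[c]3(C)[cH]46)C>>CN1CC[C@@H]2C[C@H]1C[C@@H:3]([OH:1])C2.[Ru:5]<-1<-2<-3<-4<-56(<-[c]7(C)[cH]5[c]1([cH]2[c]4([cH]73)C)C)[N](S(c1ccc(cc1)C)(=O)=O)CC[NH:6]6`

In the starting complex Ru5 bears mesitylene and a tosylated ethylenediamine. Arrows in the drawing mark ligand atoms that lend electrons to the metal, and neighbouring carbons with arrows are held side-on as one unit. Ru5 also holds H5, and N6 of the diamine holds H6, while the partner offers the carbonyl carbon C3 and its oxygen O1 in a cage that also contains a tertiary amine. The step is the reduction of a carbonyl group by a ruthenium hydride and the amine bound beside it. As drawn, C3-H5 and O1-H6 form while Ru5-H5 and N6-H6 break. The source of both energies and geometries is OrbMol v2 (a neural network potential). At the start and at the end the two molecules lie together as one complex. Your question was this: how high is the barrier on this step?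

The forecaster had the drawing, the kind of step, the method and a note on the starting form, but no number. The forecaster took H5 as the hydridic partner and H6 as the acidic one, and it expected H6 to hold O1 by a hydrogen bond while H5 moved towards C3, closing a ring with the carbonyl group. It expected one concerted but uneven event, with the hydride leading and the proton following once O1 had gained charge. It reasoned that the tosyl group made H6 more acidic and helped the metal accept electrons from the product amide, while the electron-rich mesitylene supported the hydride and crowded the approach a little. It judged the caged aliphatic ketone a weaker hydride acceptor than an aryl ketone, and it gave the remote tertiary amine little part. It reasoned that counting from a hydrogen-bonded encounter pair left the barrier modest. It judged the step mildly uphill for a plain ketone, as a metal hydride and a carbonyl pi bond gave way to a carbon-hydrogen bond, an oxygen-hydrogen bond and a metal-amide pi interaction. It accordingly placed the saddle point somewhat past the midpoint of the hydride transfer.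

Now turn to the calculation, taking the two moving hydrogens in turn. C3-H5 reads 1.25 Å at the transition state, and Ru5-H5 measures 1.97 Å in the transition structure. At the transition state N6-H6 reads 1.12 Å, and O1-H6 is 1.44 Å at the transition state. At the saddle point the hydride lies nearer to carbon than to the metal but still bridges both, and the proton is on the move. The atoms around them complete the picture. O1-C3 comes to 1.33 Å in the transition state, and Ru5-N6 is 2.09 Å at the transition state. The angle Ru5-H5-C3 measures 141° at the transition state, and the angle N6-H6-O1 measures 160° at the saddle. No bond lengths are given for the start and the end, as too few were checked. Set the forecast beside these distances. The guess for C3-H5 at the saddle point, 1.50 Å, was 0.25 Å too long, and for Ru5-H5 at the saddle the guess came to 1.73 Å, 0.24 Å too short.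

OrbMol v2 aims to copy ωB97M-V/def2-TZVPD, and a small network trained at that level on like steps corrected the electronic energies. The path runs through to the alcohol, and it is less sure that no ion pair, with the hydride alone moved, lies on the way behind a saddle point of its own. Gas-phase electronic energy is meant, measured from the starting form. The answer to your question is a barrier that comes to 22.4 kcal/mol. The barrier counts from one arrangement and conformer of the partners, and a lower one may exist. Counted from the start, the final form is 6.5 kcal/mol higher. The same saddle point leaves an activation barrier of 15.9 kcal/mol for the way back. Zero-point energy is left out of the electronic energies, and a hydrogen moves in this step. Last come the two energy verdicts. On the barrier the forecaster said 10.0 kcal/mol, which is 12.4 kcal/mol too low. On end minus start the forecaster gave 4.0 kcal/mol, which is 2.5 kcal/mol too low.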